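`C/C=[C:1](/N)[C:4](=[C:8](N)N)[NH2:5]`

Both channels begin with the same molecule, `C/[CH:6]=[C:1](/N)[C:4](N)=[C:8](N)N`: a chain of four carbons carrying two double bonds, a methyl group at one tip and amino groups everywhere else. C8 bears two amino groups, C4 and C1 one each, and C6 holds the methyl group and a hydrogen. In both channels C8 makes a new carbon-carbon bond, and in both the C4-C8 double bond drops to a single bond. What differs is the carbon that C8 bonds to.

In channel 2, C8-C6 forms between the two tips of the chain, so a four-membered ring closes. C1-C6 drops to a single bond, and C4-C1 rises to a double bond inside the ring. The drawn reaction is `C/[CH:6]=[C:1](/N)[C:4](N)=[C:8](N)N>>C[C@H:6]1[C:8](N)(N)[C:4](N)=[C:1]1N`, and the reacting atoms at the saddle point make a ring of four.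

In channel 1, C8-C1 forms while C4-C1 breaks. The group on C1 changes its neighbour from C4 to C8, and the reacting atoms make a ring of three. C4 is left with two bonding partners and a formal negative charge, its nitrogen N5 takes a formal positive charge, and C4-N5 rises to a double bond. The drawn reaction is `C/C=[C:1](/N)[C:4](=[C:8](N)N)[NH2:5]>>C/C=[C:1](/N)[C:8](N)(N)[C-:4]=[NH2+:5]`.

Three questions are open. How close is C8 to its new partner at each saddle point? How is the charge spread there? How high is each barrier?

For the geometry, the calculation on the ring closure gives C8-C6 at 2.26 Å at the transition state of channel 2. For the shift, C8-C1 at the transition state of channel 1, 1.90 Å, and C4-C1, 1.92 Å, are about the same. On where the saddle points stand between the two sides, the transition state is central in both channels.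

For the charges a convention is needed: bond orders are Wiberg bond orders in the IAO basis and charges are IAO charges, at B3LYP-D3(BJ)/def2-SVP on the data set's geometries. At the ends of the closing ring the calculation finds a charge of 0.22 e on C8 at the transition state of channel 2 and a charge of -0.27 e on C6. In the three-membered arrangement it finds a charge of 0.26 e on C8 at the transition state of channel 1, a charge of -0.23 e on C4 and a charge of 0.08 e on C1.

Now the energies, with the convention stated once: energies are given in electronic energy at B3LYP-D3/TZVP in the gas phase, unless something else is named, and a barrier is counted from the reactant as the data set optimised it on its own. The energies are the RGD1 data set's own, at B3LYP-D3/TZVP; the set assigned each saddle point to its reaction with a trained classifier and reports no path followed from any of them at a DFT level; bond orders and charges are ours, at B3LYP-D3(BJ)/def2-SVP on the data set's geometries.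

What does each product cost? According to the calculation, the reaction energy in electronic energy at B3LYP-D3/TZVP in the gas phase (between the molecules of the two sides, each as the data set optimised it on its own) on channel 2, 19.1 kcal/mol, is lower than that on channel 1, 44.1 kcal/mol.

And how high are the two barriers? The calculation finds that from channel 1 to channel 2 the barrier in electronic energy at B3LYP-D3/TZVP in the gas phase (above the reactant as the data set optimised it on its own) goes down by 25.3 kcal/mol, from 67.3 kcal/mol to 42.0 kcal/mol. As computed, channel 2 is favoured over channel 1, of the channels that the data set holds from this reactant.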